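`c1ccc([S@:6]([S:9][CH3:5])=[O:2])nc1`

Start with what sits where in the drawing. S6 carries the oxygen O2, a pyridine ring through the ring carbon next to the nitrogen, and S9. S9 in turn carries the methyl carbon C5, and H5 is one of the hydrogens on that carbon. Here is the step as drawn: `c1ccc([S@:6]([S:9][CH3:5])=[O:2])nc1>>[CH2:5]=[S:9].c1ccc([S:6][OH:2])nc1`.

As drawn, from left to right, this step is a syn elimination of a thiosulfinate over five centres, giving a thiocarbonyl compound and a sulfenic acid.

What has to change? H5-O2 forms. H5-C5 breaks and S9-S6 breaks. C5-S9 rises to a double bond and S6-O2 drops to a single bond. At the transition state the reacting atoms form a ring of five atoms.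

What would you look for in that drawing before you see any number? The forecaster reasoned that the sulfinyl oxygen would act as a good internal base. It expected a well organized cyclic arrangement to help. The forecaster thought that the weak S9-S6 bond should ease the step. Pulling H5 off a methyl carbon with no activating substituent should still cost something. For the overall energy, the forecaster expected the weak carbon-sulfur double bond and a high-energy thiocarbonyl product to outweigh the strong H5-O2 bond. That should leave the step uphill.

Now for the calculation. What follows is electronic energy at ωB97M-V/def2-TZVP on geometries from B3LYP-D3(BJ)/def2-SVP in the gas phase wherever nothing else is named, with each barrier counted from the reactant at its lowest located minimum. How high is the climb, then? The calculation finds a barrier of 28.0 kcal/mol in electronic energy above the reactant at its lowest located minimum at ωB97M-V/def2-TZVP//B3LYP-D3(BJ)/def2-SVP in the gas phase. The blind forecast of 27.0 kcal/mol for the barrier in electronic energy above the reactant at its lowest located minimum at ωB97M-V/def2-TZVP//B3LYP-D3(BJ)/def2-SVP in the gas phase came out 1.0 kcal/mol too low, which counts as a hit.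

Where else can you start the count? Starting at the path's own end gives a barrier of 28.0 kcal/mol in electronic energy above the minimum at the reactant end of the path at ωB97M-V/def2-TZVP//B3LYP-D3(BJ)/def2-SVP in the gas phase.

Now keep the structures and swap the level: what do you get? With the saddle point and the minima on both sides kept as optimised at B3LYP-D3(BJ)/def2-SVP, the barrier in electronic energy above the reactant at its lowest located minimum in the gas phase comes to 16.6 kcal/mol at B3LYP-D3(BJ)/def2-SVP, 22.2 kcal/mol at M06-2X/6-31G(d), 22.9 kcal/mol at ωB97X-D/6-311+G(d,p), 28.6 kcal/mol at ωB97X-D/def2-TZVP and 28.0 kcal/mol at ωB97M-V/def2-TZVP. How far does each step away from the geometry's own level carry you? For the first comparison, in electronic energy in the gas phase, the change from B3LYP-D3(BJ)/def2-SVP to M06-2X/6-31G(d)//B3LYP-D3(BJ)/def2-SVP raises the barrier, counted from the reactant at its lowest located minimum, by 5.6 kcal/mol. Take the next one: in electronic energy in the gas phase, the change from B3LYP-D3(BJ)/def2-SVP to ωB97X-D/6-311+G(d,p)//B3LYP-D3(BJ)/def2-SVP raises the barrier, counted from the reactant at its lowest located minimum, by 6.3 kcal/mol. And for the last comparison, in electronic energy in the gas phase, the change from B3LYP-D3(BJ)/def2-SVP to ωB97X-D/def2-TZVP//B3LYP-D3(BJ)/def2-SVP raises the barrier, counted from the reactant at its lowest located minimum, by 12.0 kcal/mol.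

So where does the step lead? The path ends at a reaction energy of 20.6 kcal/mol in electronic energy between the minima at the two ends of the path at ωB97M-V/def2-TZVP//B3LYP-D3(BJ)/def2-SVP in the gas phase. The geometry's own level gives a reaction energy of 10.8 kcal/mol in electronic energy between the minima at the two ends of the path at B3LYP-D3(BJ)/def2-SVP in the gas phase. The separate molecules give a reaction energy of 23.0 kcal/mol in electronic energy between the separate, relaxed molecules of the two sides at ωB97M-V/def2-TZVP//B3LYP-D3(BJ)/def2-SVP in the gas phase. The blind forecast of 11.0 kcal/mol for the reaction energy in electronic energy between the separate, relaxed molecules of the two sides at ωB97M-V/def2-TZVP//B3LYP-D3(BJ)/def2-SVP in the gas phase came out 12.0 kcal/mol too low.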